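`F[C:6]([CH:1]=[CH2:3])=[CH2:9].C[C:2](c1ncco1)=[S:8]`

Which bonds have to be made and broken at C2, C3, C9 and S8 in `F[C:6]([CH:1]=[CH2:3])=[CH2:9].C[C:2](c1ncco1)=[S:8]>>C[C@:2]1(c2ncco2)[CH2:9][C:6](F)=[CH:1][CH2:3][S:8]1`? The step drawn here, read from left to right, is a hetero-Diels-Alder reaction of a diene with a thiocarbonyl compound. C9-C2 and C3-S8 are the two bonds to be made, and none of the drawn bonds breaks outright. C2-S8, C9-C6 and C1-C3 each drop to a single bond, and C6-C1 rises to a double bond. The diene is a chain of four carbons, C9, C6, C1 and C3, with double bonds C9-C6 and C1-C3. Both of its ends are methylene groups, fluorine is attached to the inner carbon C6, and C1 bears one hydrogen. In the thiocarbonyl compound, C2 carries S8 through a double bond, a methyl group, and an oxazole ring joined through the ring carbon between its nitrogen and its oxygen. New in the product is a six-membered ring of C2, C9, C6, C1, C3 and S8. In it, S8 links C2 and C3, C9 is a methylene group between C2 and C6, and C2 is a stereocentre bearing the methyl group, the oxazole ring, S8 and C9. One level throughout, B3LYP-D3(BJ)/def2-SVP, gas phase, geometries and harmonic frequencies included; in this class two molecules meet at the saddle point; each barrier is taken from the separated molecules. A barrier with zero-point energy is the electronic barrier plus the change in the energy that vibrations retain at absolute zero. With zero-point energy the barrier of this step reads 7.0 kcal/mol, in electronic energy 5.8 kcal/mol: they differ by the correction, +1.2 kcal/mol. With 148 of the class's steps counted the median correction is +1.4 kcal/mol; four in five range from +0.9 kcal/mol to +1.8 kcal/mol; the step told here lies inside that range. Once 1.4 kcal/mol was added, the electronic barrier came within the margin, 0.5 kcal/mol, of the barrier with zero-point energy in at least four of five counted steps; estimate a further step likewise. Checked on this step itself: 7.2 kcal/mol from the rule, 7.0 kcal/mol from the calculation, a distance of 0.2 kcal/mol, inside the margin.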